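The reacting atoms of this step carry an ester group at one end and an ortho-fluorophenyl ring at the other: `CO[C:2](=[O:6])[CH-:8][N+:3]#[C:7]c1ccccc1F>>CO[c:2]1[o:6][c:7](-c2ccccc2F)[n:3][cH:8]1`. The step drawn here, read from left to right, is a ring closure of a C-acyl nitrile ylide to an oxazole. On the left stands an open-chain ylide, `CO[C:2](=[O:6])[CH-:8][N+:3]#[C:7]c1ccccc1F`. Its ester carbon C2 bears the methoxy group and the carbonyl oxygen O6, and it is bonded to C8, a carbon with one hydrogen and a formal negative charge. C8 is bonded to N3, which carries a formal positive charge and is triple-bonded to C7. C7 bears the ortho-fluorophenyl ring, and O6 is the atom that reaches it across the chain. On the right stands a neutral molecule, `CO[c:2]1[cH:8][n:3][c:7](-c2ccccc2F)[o:6]1`, built on a five-membered oxazole ring. The order of atoms in that ring is O6, C7, N3, C8, C2. The one new bond is C7-O6, and it closes the ring. No bond breaks as drawn. C2-O6 drops to a single bond, C7-N3 goes from triple to double, and C8-C2 rises to a double bond. Both formal charges are gone on the product side. Both levels are run on one set of geometries, from B3LYP-D3(BJ)/def2-SVP; a reaction energy is the difference between the reactant and the product, each at its lowest located minimum; the energies are electronic, in the gas phase. This step's reaction energy is -22.3 kcal/mol at B3LYP-D3(BJ)/def2-SVP and -29.7 kcal/mol at ωB97M-V/def2-TZVP: the reaction energy shifts by -7.4 kcal/mol. In this class, with 54 steps counted, the median shift is -7.9 kcal/mol and eight of ten fall between -8.7 kcal/mol and -6.6 kcal/mol; not among those counted, this step lies inside that span. Given a further step of the class, the class's rule gives that step's reaction energy at ωB97M-V/def2-TZVP as the one at B3LYP-D3(BJ)/def2-SVP less 7.9 kcal/mol, usually to within 1.3 kcal/mol (how far that span reaches from its median); it is the shift's spread that the margin measures: how near either level comes to the true value is another matter. Applied to this step, the rule turns -22.3 kcal/mol into -30.2 kcal/mol (less 7.9 kcal/mol); at ωB97M-V/def2-TZVP the calculation gives -29.7 kcal/mol; the two values lie 0.5 kcal/mol apart, inside the margin; the rule aside, 7.4 kcal/mol separates the value at B3LYP-D3(BJ)/def2-SVP from the value at ωB97M-V/def2-TZVP.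

How often such an estimate holds was counted on some computed cases of the class; for further cases it may hold less often.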